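The ring of atoms in which the bonds change can be read off the reaction as drawn, `[CH:3]#[N+:4][NH-:2].Fc1ccc(C[C:9]#[CH:5])cc1>>Fc1ccc(C[c:9]2[cH:3][n:4][nH:2][cH:5]2)cc1`. C3 and N2 are the two ends of the chain C3, N4, N2; C9 and C5 are the two ends of a triple bond. C3-C9 and N2-C5 are the two new bonds, and at the saddle point the reacting atoms form a ring of five atoms.

As drawn, from left to right, this step is a 1,3-dipolar cycloaddition of a nitrile imine to an alkyne.

On the left, C3 carries one hydrogen and is triply bonded to N4, which bears a formal positive charge; N2 carries one hydrogen and a formal negative charge. In the partner, C5 is the terminal carbon with its hydrogen, and C9 bears a methylene group that links it to a benzene ring with fluorine para to that group. On the right, a ring of five atoms stands closed, with the methylene group on C9 and a hydrogen on N2. C3-N4 and C9-C5, drawn as triple bonds on the left, stand inside that ring on the right.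

The saddle point and the minima on both sides were optimised at B3LYP-D3(BJ)/def2-SVP, and every other level in this discussion is a single point on those structures. How high is the barrier at the level of the geometry? What do the other levels give for the same saddle point, and how far does each number stand from that first one?

What follows is electronic energy at B3LYP-D3(BJ)/def2-SVP in the gas phase, with each barrier counted from the separated molecules, wherever nothing else is named. For the closure of C3-C9 and N2-C5 the calculation finds a barrier that comes to 5.8 kcal/mol in electronic energy above the separated molecules at B3LYP-D3(BJ)/def2-SVP in the gas phase. The first single point returns a barrier that comes to 10.4 kcal/mol in electronic energy above the separated molecules at B3LYP/6-31G(d)//B3LYP-D3(BJ)/def2-SVP in the gas phase. With the same basis set, the second yields a barrier that comes to 4.3 kcal/mol in electronic energy above the separated molecules at B3LYP-D3(BJ)/6-31G(d)//B3LYP-D3(BJ)/def2-SVP in the gas phase. On the basis set of the geometry, the third comes out as a barrier that comes to 8.4 kcal/mol in electronic energy above the separated molecules at ωB97X-D/def2-SVP//B3LYP-D3(BJ)/def2-SVP in the gas phase. With a further basis set, that functional gives a barrier that comes to 10.7 kcal/mol in electronic energy above the separated molecules at ωB97X-D/def2-TZVP//B3LYP-D3(BJ)/def2-SVP in the gas phase. The fifth single point brings a barrier that comes to 10.2 kcal/mol in electronic energy above the separated molecules at M06-2X/def2-TZVP//B3LYP-D3(BJ)/def2-SVP in the gas phase.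

Now the reaction energies, in the same order of levels. The step as drawn carries a reaction energy of -109.1 kcal/mol in electronic energy between the separate, relaxed molecules of the two sides at B3LYP-D3(BJ)/def2-SVP in the gas phase. The first single point assigns the same two sides a reaction energy of -104.9 kcal/mol in electronic energy between the separate, relaxed molecules of the two sides at B3LYP/6-31G(d)//B3LYP-D3(BJ)/def2-SVP in the gas phase. The second assigns them a reaction energy of -110.1 kcal/mol in electronic energy between the separate, relaxed molecules of the two sides at B3LYP-D3(BJ)/6-31G(d)//B3LYP-D3(BJ)/def2-SVP in the gas phase. From the third comes a reaction energy of -117.9 kcal/mol in electronic energy between the separate, relaxed molecules of the two sides at ωB97X-D/def2-SVP//B3LYP-D3(BJ)/def2-SVP in the gas phase. The fourth returns a reaction energy of -109.8 kcal/mol in electronic energy between the separate, relaxed molecules of the two sides at ωB97X-D/def2-TZVP//B3LYP-D3(BJ)/def2-SVP in the gas phase. The fifth yields a reaction energy of -106.6 kcal/mol in electronic energy between the separate, relaxed molecules of the two sides at M06-2X/def2-TZVP//B3LYP-D3(BJ)/def2-SVP in the gas phase.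

What separates each barrier from the one at the level of the geometry? For the first single point, from B3LYP-D3(BJ)/def2-SVP to B3LYP/6-31G(d)//B3LYP-D3(BJ)/def2-SVP the barrier, counted from the separated molecules, rises by 4.6 kcal/mol; both barriers are in electronic energy in the gas phase. For the second, from B3LYP-D3(BJ)/def2-SVP to B3LYP-D3(BJ)/6-31G(d)//B3LYP-D3(BJ)/def2-SVP the barrier, counted from the separated molecules, falls by 1.5 kcal/mol; both barriers are in electronic energy in the gas phase. For the third, from B3LYP-D3(BJ)/def2-SVP to ωB97X-D/def2-SVP//B3LYP-D3(BJ)/def2-SVP the barrier, counted from the separated molecules, rises by 2.6 kcal/mol; both barriers are in electronic energy in the gas phase. For the fourth, from B3LYP-D3(BJ)/def2-SVP to ωB97X-D/def2-TZVP//B3LYP-D3(BJ)/def2-SVP the barrier, counted from the separated molecules, rises by 4.9 kcal/mol; both barriers are in electronic energy in the gas phase. For the fifth, from B3LYP-D3(BJ)/def2-SVP to M06-2X/def2-TZVP//B3LYP-D3(BJ)/def2-SVP the barrier, counted from the separated molecules, rises by 4.4 kcal/mol; both barriers are in electronic energy in the gas phase.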